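`COc1ccccc1-[n:4]1[n:6][c:2](C)[o:1][c:8]1=O>>COc1ccccc1[N-:4][N+:6]#[C:2]C.O=[C:8]=[O:1]`

`C[Si](C)(C)C[n:4]1[n:6][c:2](C)[o:1][c:8]1=O>>C[Si](C)(C)C[N-:4][N+:6]#[C:2]C.O=[C:8]=[O:1]`

One class holds both reactions shown: taken from left to right as drawn, either one is a loss of carbon dioxide from a 1,3,4-oxadiazol-2(3H)-one to a nitrile imine.

One group separates the two reactions: the 2-methoxyphenyl member carries a 2-methoxyphenyl group on N4, and the (trimethylsilyl)methyl member carries a (trimethylsilyl)methyl group there. The left-hand side of each reaction is a single molecule with a five-membered ring. Its ring is the sequence N4, N6, C2, O1, C8, with C8 also bonded to N4 and bearing a carbonyl oxygen. The right-hand side of each reaction is two molecules. One is carbon dioxide, which holds C8, O1 and the carbonyl oxygen of C8. The other is a nitrile imine, an open chain of N4, N6 and C2, with a formal negative charge on N4 and a formal positive charge on N6. Two bonds are gone from the right-hand side, C2-O1 and N4-C8, and no ring of those five atoms remains. C8-O1 rises to a double bond, and C2-N6 rises to a triple bond. On both sides the changed group sits directly on N4, an atom that loses its bond to C8. In the 2-methoxyphenyl member, a ring carbon of the group is bonded to N4, and the methoxy group stands on the neighbouring ring carbon. In the (trimethylsilyl)methyl member, a methylene carbon is bonded to N4, and the silicon atom stands on that methylene carbon.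

Neither kind of energy has structures of its own: structures and harmonic frequencies are those of B3LYP-D3(BJ)/def2-SVP; lower means more negative or less positive, and a lower member is named only where the two differ by more than 1.0 kcal/mol; a reaction energy is, for both members, the difference between the separate, relaxed molecules of the two sides, left-hand side subtracted from right-hand side; the reaction energies compared come from the single level B3LYP-D3(BJ)/def2-SVP, for the gas phase; each free energy is that of ideal gases at 1 atm and 298.15 K; both reactions split one molecule into two; the entropy gained with the new free motion enters only the free energy, with a minus sign.

For the reaction energy in electronic energy the calculation returns 43.7 kcal/mol for the 2-methoxyphenyl member and 50.4 kcal/mol for the (trimethylsilyl)methyl member; the two differ by 6.7 kcal/mol, with the 2-methoxyphenyl member the lower.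

The reaction energies in free energy are 27.2 kcal/mol (the 2-methoxyphenyl member) and 34.0 kcal/mol (the (trimethylsilyl)methyl member); the two differ by 6.8 kcal/mol, with the 2-methoxyphenyl member the lower.

Run the (trimethylsilyl)methyl member's reaction forwards and the 2-methoxyphenyl member's backwards, on paper: the energy of that exchange is the (trimethylsilyl)methyl member's reaction energy less the 2-methoxyphenyl member's.

The shifts from electronic energy to free energy are -16.5 kcal/mol (the 2-methoxyphenyl member) and -16.4 kcal/mol (the (trimethylsilyl)methyl member); that takes the difference from +6.7 kcal/mol to +6.8 kcal/mol: a change of 0.1 kcal/mol.

For this class the count runs over 86 pairs, which draw on 41 reactions: a pair's difference changes by a median of 0.3 kcal/mol, against 16.4 kcal/mol for a reaction energy alone, both as sizes; in eight pairs out of ten the change is 0.7 kcal/mol or less; ranking is possible in electronic energy for 49 pairs: in free energy the ranking comes out the same in 44, opposite in none, too close to call in 5; this pair was itself counted.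

Given a further pair from this class, no correction is applied: the difference in electronic energy is taken over in free energy, and eight times out of ten that misses by 0.7 kcal/mol or less; of the 49 ranked pairs the ranking survives in 44; one reaction energy alone shifts by 16.4 kcal/mol in the median, at least double the 0.3 kcal/mol of a difference; the counts compare one setting with the other and give no verdict on the harmonic treatment.

For this pair the rule is off by 0.1 kcal/mol, a miss within the 0.7 kcal/mol that covers eight pairs in ten; the 2-methoxyphenyl member stays the lower member, in electronic energy and in free energy.

How often such an estimate holds was counted on some computed cases of the class; for further cases it may hold less often.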